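The ring of `CC(C)C[C:2]1=[CH:6][CH2:8][O:4][S@:5](=O)[CH2:3]1` has six atoms: C2, C6, C8, O4, S5 and C3. S5 is bonded to O4 and to C3, and it carries one further oxygen outside the ring. C2 and C6 share the ring double bond. An isobutyl group sits on C2, and in `O=[S@@:5]1[CH2:3][CH:2]=[CH:6][CH2:8][O:4]1` a hydrogen takes its place. The varied group therefore stands on a carbon whose own bonds to C3 and C6 change, directly next to C3, the carbon bonded to S5.

What happens to the ring? The isobutyl member reacts as `CC(C)C[C:2]1=[CH:6][CH2:8][O:4][S@:5](=O)[CH2:3]1>>CC(C)C[C:2]([CH:6]=[CH2:8])=[CH2:3].O=[S:5]=[O:4]`, and the hydrogen member as `O=[S@@:5]1[CH2:3][CH:2]=[CH:6][CH2:8][O:4]1>>O=[S:5]=[O:4].[CH2:3]=[CH:2][CH:6]=[CH2:8]`. Two bonds break: C3-S5 and C8-O4. C3-C2 rises to a double bond, and C6-C8 rises to a double bond. C2-C6 drops to a single bond, and O4-S5 rises to a double bond. What remains is sulfur dioxide and a diene, with C2 as one of its internal carbons.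

What should an alkyl group at this position do? The forecaster reasoned that C3 would take on allylic character across C3, C2 and C6 as its bond to sulfur stretched. An alkyl group on the central carbon of that array was thought to lower the energy of the delocalized fragment by donation. The forecaster also expected the group to stabilize the emerging diene beyond the ring olefin of the reactant, with part of that already felt at the transition state. The forecaster argued that a branched alkyl group would carry an eclipsing penalty in the reactant, and it expected that penalty to ease as the ring opened. The forecaster concluded that the isobutyl member should have the lower barrier, and it guessed a size for the gap as well.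

Energies are given in electronic energy at ωB97M-V/def2-TZVP//B3LYP-D3(BJ)/def2-SVP in the gas phase, unless something else is named, and a barrier is counted from the reactant at its lowest located minimum. Concerning the two barriers, the blind forecast that the isobutyl member would have the lower barrier holds: the barrier in electronic energy above the reactant at its lowest located minimum at ωB97M-V/def2-TZVP//B3LYP-D3(BJ)/def2-SVP in the gas phase for the isobutyl member, 24.2 kcal/mol, is lower than that for the hydrogen member, 26.0 kcal/mol. The blind forecast of 1.2 kcal/mol for the gap by which the isobutyl member would lie below the other, both barriers taken in electronic energy above the reactant at its lowest located minimum at ωB97M-V/def2-TZVP//B3LYP-D3(BJ)/def2-SVP in the gas phase, came out 0.6 kcal/mol too small, which counts as a hit. The barrier in electronic energy above the reactant at its lowest located minimum at ωB97M-V/def2-TZVP//B3LYP-D3(BJ)/def2-SVP in the gas phase of the isobutyl member lies 1.8 kcal/mol below that of the hydrogen member.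

What do the two transition states look like? The endo transition state of each member has its reacting atoms in a ring of six atoms. Before charges and bond orders enter, the charges are IAO charges and the bond orders are of Wiberg's kind, in the IAO basis, at B3LYP-D3(BJ)/def2-SVP. The transition state is central in both members.

The isobutyl group stands next to C3. The bond to ask about now is C3-S5, then C8-O4. The two members are about the same in the mean share of their change in bond order that the two breaking bonds have made, the charge on C3, the charge on C8 and the charge on S5, all at the transition state. O4 remains: the calculation has -0.68 e on O4 at the transition state of the hydrogen member and -0.70 e on O4 at the transition state of the isobutyl member.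

How evenly do the bonds change across the step? The synchronicity at the transition state of the isobutyl member, 0.91, is smaller than that at the transition state of the hydrogen member, 0.99.

Where does the step end? The reaction energy in electronic energy between the separate, relaxed molecules of the two sides at ωB97M-V/def2-TZVP//B3LYP-D3(BJ)/def2-SVP in the gas phase for the isobutyl member, 10.9 kcal/mol, is higher than that for the hydrogen member, 8.8 kcal/mol. At this level, the forecaster's guess that the group would stabilize the diene beyond the ring olefin does not hold for the relaxed molecules.

One more comparison of the barriers remains. The barrier in electronic energy above the reactant at its lowest located minimum at B3LYP-D3(BJ)/def2-SVP in the gas phase for the hydrogen member, 21.5 kcal/mol, and that for the isobutyl member, 21.7 kcal/mol, are about the same.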